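Which groups sit on or next to the reacting atoms in `CO/[C:5](=[N:4]\C)[N-:7][N+:8]#[C:1]c1cc(F)cc(F)c1>>CO[c:5]1[n:4](C)[c:1](-c2cc(F)cc(F)c2)[n:8][n:7]1`?

As drawn, from left to right, this step is a ring closure of an N-imidoyl nitrile imine to a 4H-1,2,4-triazole.

C1 carries a phenyl ring with a fluorine atom at each of its two meta positions, and a triple bond joins C1 to N8. N8 bears the formal positive charge and is singly bonded to N7, which bears the formal negative charge. N7 is bonded in turn to C5, and C5 carries a methoxy group. A double bond joins C5 to N4, and N4 carries a methyl group. The reactant `C/[N:4]=[C:5](/[N-:7][N+:8]#[C:1]c1cc(F)cc(F)c1)OC` is an open chain of five heavy atoms running C1, N8, N7, C5, N4, with C1 and N4 at its two ends.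

Which bonds change along that chain? C1-N4 forms, joining the two ends. C5-N4 drops to a single bond. N7-C5 rises to a double bond. C1-N8, triple in the reactant, drops to a double bond.

What is new in the product? The product `CO[c:5]1[n:7][n:8][c:1](-c2cc(F)cc(F)c2)[n:4]1C` holds a five-membered ring built from C1, N8, N7, C5 and N4, and the two formal charges of the reactant are gone. N4 now has three single bonds, to C1, to C5 and to its methyl group, and C1 now bears N4 as well as its phenyl ring.

Counted from the reactant at its lowest located minimum: electronic energies, gas phase, geometries from B3LYP-D3(BJ)/def2-SVP throughout. This step's barrier reads 5.4 kcal/mol at B3LYP-D3(BJ)/def2-SVP and 5.6 kcal/mol at B3LYP-D3(BJ)/def2-TZVP, a move by +0.2 kcal/mol. Computed alike, 65 steps of its class show a median move of -0.2 kcal/mol; eight of ten of those steps lie between -0.5 kcal/mol and +0.2 kcal/mol: this step lies at the upper edge of that span. A small median move, -0.2 kcal/mol: the allowance is what to mind; for a next step computed alike, put the B3LYP-D3(BJ)/def2-TZVP barrier at the B3LYP-D3(BJ)/def2-SVP barrier plus the class's median, allowance 0.4 kcal/mol: of the steps counted, eight of ten or more bear that out. Before anything is added, this step's two barriers stand 0.2 kcal/mol apart; the sum comes to 5.2 kcal/mol with the median, 0.4 kcal/mol away: within the allowance; on this step the median added makes the miss larger, not smaller. This step is itself among the 65 steps counted.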